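Take nothing on trust and begin with the ring in which the bonds change, as drawn: `CC/[CH:7]=[N+:5](/C)[O-:2].CC(C)[C:4]#[CH:8]>>CC[C@@H:7]1[N:5](C)[O:2][C:4](C(C)C)=[CH:8]1`. As drawn, from left to right, this step is a 1,3-dipolar cycloaddition of a nitrone to an alkyne. At the transition state the reacting atoms form a ring of five: O2, N5, C7, C8 and C4.

Each of these atoms deserves a look in its own molecule. One partner is `CC/[CH:7]=[N+:5](/C)[O-:2]`. There C7 carries an ethyl group and one hydrogen and is double-bonded to N5; N5 carries a methyl group and the positive formal charge; O2, bonded to N5 alone, carries the negative one. The other partner is `CC(C)[C:4]#[CH:8]`. There C4 bears an isopropyl group, C8 bears a hydrogen, and a triple bond joins the two.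

The drawing of the product, `CC[C@@H:7]1[N:5](C)[O:2][C:4](C(C)C)=[CH:8]1`, settles the bookkeeping. Two bonds form: C7-C8 and O2-C4. C7-N5 drops to a single bond. C8-C4 stands as a double bond in this drawing, with the isopropyl group on C4 and the hydrogen on C8. The ethyl group stays on C7, which is a stereocentre as drawn. N5 keeps its methyl group and its bond to O2, and neither atom bears a formal charge here.

So far this is a drawing, and a drawing carries no energies. A sceptic wants the terms of any number fixed in advance. Here the level is B3LYP-D3(BJ)/def2-SVP in the gas phase, energies are told in electronic energy and a barrier is measured from the complex of the two partners, save where something else is named. By bond order is meant the Wiberg bond order in the IAO basis, by charge the IAO charge.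

Where on the path does the transition state lie? 38% of the stretch of the path in which the bonds change lies before the transition state. How high does that saddle point stand? The calculation gives a 16.1 kcal/mol barrier above the complex of the two partners, in electronic energy at B3LYP-D3(BJ)/def2-SVP in the gas phase. Beside that figure stands a 19.0 kcal/mol barrier above the complex of the two partners, in electronic energy at ωB97M-V/def2-TZVP//B3LYP-D3(BJ)/def2-SVP in the gas phase.

A height names no bonds. How far have C7-C8 and O2-C4 come at that saddle point? The two forming bonds have made 30% of their change in bond order at the transition state, on average: by that measure (under 40% early, over 60% late) it is early; where it lies on the way, in per cent of the stretch, is another measure.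

An average names neither bond on its own. What do C7-C8 and O2-C4 measure at the midpoint of the stretch? At 50% of the stretch of the path in which the bonds change, the electronic energy at B3LYP-D3(BJ)/def2-SVP in the gas phase is 13.8 kcal/mol above the complex of the two partners, with C7-C8 at 2.02 Å (bond order 0.53), O2-C4 at 2.07 Å (0.42). And what do the same two bonds measure at the last point worth checking? At 99% of that stretch the energy is -31.0 kcal/mol, with C7-C8 at 1.56 Å (bond order 0.97), O2-C4 at 1.46 Å (0.96). At 99% of that stretch the path is not yet at its end: the energy there lies 12.1 kcal/mol above the minimum at the product end of the path. Across the step the calculation finds a reaction energy of -43.1 kcal/mol between the minima at the two ends of the path, in electronic energy at B3LYP-D3(BJ)/def2-SVP in the gas phase.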